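How does this ring get made, bond by bond, and how high is the barrier on the way?

Let us start from the drawing, `CC(=O)[C:3]#[N+:5][O-:9].O=C1C=CC(=O)N1C[CH:1]=[CH2:8]>>CC(=O)[C:3]1=[N:5][O:9][CH2:8][C@@H:1]1CN1C(=O)C=CC1=O`, and look at what sits on the reacting atoms. Partner A is `CC(=O)[C:3]#[N+:5][O-:9]`, which bears C3, N5 and O9, and partner B is `[CH2:8]=[CH:1]CN1C(=O)C=CC1=O`, which bears C1 and C8. In partner A, C3 carries an acetyl group and is triple-bonded to N5, which has a positive formal charge and bears O9 with its negative formal charge. In partner B, C1 and C8 are the two carbons of a terminal double bond. C8 is the bare methylene end, while C1 carries a methylene group leading to a ring nitrogen flanked by two carbonyl groups.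

As drawn, from left to right, this step is a 1,3-dipolar cycloaddition of a nitrile oxide to an alkene.

Reading the drawing across the arrow, the two bonds that form are C3-C1 and O9-C8. C1-C8 drops to a single bond, and C3-N5 goes from a triple to a double bond. The new bonds join C3, N5, O9, C8 and C1 into one ring.

Now consider what one would expect before any calculation. The forecaster pictured the two new bonds forming in one step. It reasoned that C3-C1 would be the harder bond to make and also the shorter, more advanced one at the saddle point. The forecaster reasoned that the oxygen end would bind more weakly, so O9-C8 should lag. It argued that the acetyl group would sharpen the electrophilic character of C3 and that this should widen the difference between the two bonds. The forecaster inferred that the arm on C1 would stretch C3-C1 slightly without changing the order of the two. It argued that the barrier should depend on how well the acetyl-bearing dipole pairs with this alkene, and it judged that pairing reasonable.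

How long are the new bonds at the top of the path? The optimised saddle point has 2.22 Å for C3-C1 and 2.44 Å for O9-C8 at the transition state. For scale, the product has a C3-C1 distance of 1.51 Å at the product end of the path and an O9-C8 distance of 1.45 Å. The blind forecast of 2.17 Å for C3-C1 at the transition state proved 0.05 Å too short, which counts as a hit. Turning to the oxygen end, the forecast of 2.45 Å for O9-C8 proved 0.01 Å too long, which counts as a hit.

To follow the bonds further, note that the bond orders are of Wiberg's kind, in the IAO basis and the charges are IAO charges, at B3LYP-D3(BJ)/def2-SVP. How far has each new bond come? The saddle point carries a C3-C1 bond order of 0.27 at the transition state and an O9-C8 bond order of 0.19. C3-C1 has made 28% of its change in bond order, and O9-C8 has made 20% of its change in bond order. The blind forecast that C3-C1 would be further along than O9-C8 at the transition state has the numbers leaning in its favour: they put C3-C1 ahead, though not by enough on every measure for a firm call. Among the bonds already drawn, the same point has a C3-N5 bond order of 2.03 at the transition state, a C1-C8 bond order of 1.69 and an N5-O9 bond order of 1.47.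

Where does that place the saddle point along the path? The two forming bonds have made 24% of their change in bond order on average, and the saddle point is early. The path has a single stage.

That brings us to the energies, where the level is ωB97M-V/def2-TZVP//B3LYP-D3(BJ)/def2-SVP in the gas phase, the energies are given in electronic energy and a barrier is counted from the complex of the two partners, unless something else is named. The climb comes out as a barrier of 15.1 kcal/mol in electronic energy above the complex of the two partners at ωB97M-V/def2-TZVP//B3LYP-D3(BJ)/def2-SVP in the gas phase. The blind forecast of 14.0 kcal/mol for the barrier in electronic energy above the complex of the two partners at ωB97M-V/def2-TZVP//B3LYP-D3(BJ)/def2-SVP in the gas phase proved 1.1 kcal/mol too low, which counts as a hit.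

What does it cost to bend each partner into its shape at the top? The electronic distortion energy of partner B at B3LYP-D3(BJ)/def2-SVP in the gas phase, 5.6 kcal/mol, is smaller than that of partner A, 17.6 kcal/mol. Against that cost stands an electronic interaction energy of -20.4 kcal/mol between the two distorted partners at the transition state at B3LYP-D3(BJ)/def2-SVP in the gas phase.

And where does the step end? Past the saddle point both new bonds reach their product distances, and the path closes with a reaction energy of -49.9 kcal/mol in electronic energy between the minima at the two ends of the path at ωB97M-V/def2-TZVP//B3LYP-D3(BJ)/def2-SVP in the gas phase.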